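The diene `C/[CH:3]=[CH:8]/[CH:2]=[CH2:5]` bears a methyl group on C3, and its other terminus, C5, is a methylene end. The imine `CCC/[CH:9]=[N:7]/C` bears a propyl group on C9 and a methyl group on N7. Each path joins the two molecules through two new bonds and closes a six-membered ring. In the meta paths, as in `C/[CH:3]=[CH:8]/[CH:2]=[CH2:5].CCC/[CH:9]=[N:7]/C>>CCC[C@@H:9]1[CH2:5][CH:2]=[CH:8][C@H:3](C)[N:7]1C`, C5-C9 and C3-N7 form; in the ortho paths, as in `C/[CH:3]=[CH:8]/[CH:2]=[CH2:5].CCC/[CH:9]=[N:7]/C>>CCC[C@H:9]1[C@H:3](C)[CH:8]=[CH:2][CH2:5][N:7]1C`, C3-C9 and C5-N7 form. In every case C2-C8 rises to a double bond, whereas C5-C2, C8-C3 and C9-N7 drop to single bonds. Each pairing occurs as an endo and an exo path, with propyl as the reference group. The four products are endo meta `CCC[C@@H]1CC=C[C@H](C)N1C`, exo ortho `CCC[C@H]1[C@H](C)C=CCN1C`, exo meta `CCC[C@H]1CC=C[C@H](C)N1C` and endo ortho `CCC[C@@H]1[C@H](C)C=CCN1C`.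

The forecaster reasoned that C9 would be the electrophilic end of the imine. The forecaster thought that the methyl group on C3 would push electron density toward C5 and that C5 would be the terminus best suited to bond with C9. The ortho pairing should be electronically mismatched and should bring the methyl and propyl groups into direct contact on adjacent forming centres. The forecaster judged that meta should lie below ortho for both arrangements. An alkyl chain should offer no stabilizing overlap with the diene, and exo should lie below endo in each pair. The forecaster expected that the exo meta path would have the lowest barrier, followed by the endo meta path and the exo ortho path, and that the endo ortho path would have the highest.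

What follows is electronic energy at ωB97M-V/def2-TZVP on geometries from B3LYP-D3(BJ)/def2-SVP in the gas phase, with each barrier counted from the separated molecules, wherever nothing else is named. The blind forecast that the barriers would rise in the order the exo meta path, the endo meta path, the exo ortho path and the endo ortho path does not hold: in rising order of the barrier in electronic energy above the separated molecules at ωB97M-V/def2-TZVP//B3LYP-D3(BJ)/def2-SVP in the gas phase: the exo meta path, 23.2 kcal/mol; the exo ortho path, 25.1 kcal/mol; the endo meta path, 26.2 kcal/mol; the endo ortho path, 27.7 kcal/mol.

Each of the four transition states has its reacting atoms in a ring of six. Charges are IAO charges and bond orders are Wiberg bond orders in the IAO basis, at B3LYP-D3(BJ)/def2-SVP. The new bonds can now be traced path by path. C5-C9 stands at 40% of its change in bond order at the transition state of the endo meta path, and C3-N7 stands at 42% of its change in bond order. C3-N7 and C5-C9 are about equally far along at the transition state of the endo meta path, and the transition state of the endo meta path is central. Turning to the ortho pairing, C3-C9 stands at 31% of its change in bond order at the transition state of the exo ortho path, and C5-N7 stands at 48% of its change in bond order. Here the transition state of the exo ortho path is early. Back on the meta pairing, C5-C9 stands at 35% of its change in bond order at the transition state of the exo meta path, and C3-N7 stands at 46% of its change in bond order. By the same measure, the transition state of the exo meta path is central. For the remaining combination, C3-C9 stands at 38% of its change in bond order at the transition state of the endo ortho path, and C5-N7 stands at 44% of its change in bond order. There, the transition state of the endo ortho path is central.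

The exo meta path is favoured over the exo ortho path, of the paths computed. For that pair, the barrier in electronic energy above the separated molecules at ωB97M-V/def2-TZVP//B3LYP-D3(BJ)/def2-SVP in the gas phase of the exo ortho path lies 1.9 kcal/mol above that of the exo meta path. Within the meta pair, the barrier in electronic energy above the separated molecules at ωB97M-V/def2-TZVP//B3LYP-D3(BJ)/def2-SVP in the gas phase of the exo meta path lies 3.0 kcal/mol below that of the endo meta path. The four barriers span a range of 4.5 kcal/mol between the lowest and the highest value of the barrier in electronic energy above the separated molecules at ωB97M-V/def2-TZVP//B3LYP-D3(BJ)/def2-SVP in the gas phase in the series. On the product side, in rising order of the reaction energy in electronic energy between the separate, relaxed molecules of the two sides at ωB97M-V/def2-TZVP//B3LYP-D3(BJ)/def2-SVP in the gas phase: the exo meta path, -31.6 kcal/mol; the endo meta path, -30.5 kcal/mol, and the exo ortho path, -30.2 kcal/mol, and the endo ortho path, -29.6 kcal/mol, about the same.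

For the nitrogen, the calculation has a charge of -0.28 e on N7 at the transition state of the endo meta path and a charge of -0.22 e on N7 at the transition state of the exo ortho path. Beside these stand a charge of -0.25 e on N7 at the transition state of the exo meta path and a charge of -0.26 e on N7 at the transition state of the endo ortho path. Does the charge on N7 at the transition state go along with the barrier?

Among the four paths, in three of the four pairs that differ in both, the lower barrier in electronic energy above the separated molecules at ωB97M-V/def2-TZVP//B3LYP-D3(BJ)/def2-SVP in the gas phase goes with the less negative charge on N7 at the transition state, in the other one with the more negative; in two further pairs the barrier differs though that charge does not.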